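Notes for later, this one step as drawn: `[OH:8][C@@H]1c2cc(cc(OCC)c2OCC1(C)C)C#N.[n+:2]1([C:5](=O)C)cn(cc1)C.CC(C)[C:7]([O-:4])=O>>c1(C#N)cc2c(c(OCC)c1)OCC(C)(C)[C@@H]2[O:8][C:5](=O)C.[C:7](C(C)C)([OH:4])=O.c1n(cc[n:2]1)C`.

O8 is the hydroxyl oxygen of the substrate, and H8 sits on it. The carbon bearing O8 also carries one hydrogen, and it is bonded to the aryl ring and to a ring carbon with two methyl groups. The aryl ring also has an ethoxy group and a cyano group. C5 is the acetyl carbon: it carries a methyl group and a carbonyl oxygen, and it is bonded to N2 of the methylimidazolium ring, which bears the positive charge as drawn. O4 is the negatively charged carboxylate oxygen of the isobutyrate, on C7. O8-C5 forms, H8-O4 forms, C5-N2 breaks and O8-H8 breaks.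

What happens here is an acyl transfer from an acyl imidazolium ion to an alcohol, with a carboxylate taking the proton.

The forecaster saw the drawings, the bonds that change, the method and what was asked, and no number. The forecaster expected a tight ion pair on the reactant side. The forecaster reasoned that this electrostatic hold would raise the barrier because the carboxylate would have to reorient. The forecaster judged the acetyl methylimidazolium to be a very strong electrophile with an excellent neutral leaving group. The forecaster reasoned that the demand at C5 should be low. The forecaster pictured proton removal coupled to formation of the new bond. A single tetrahedral-like transition state was expected, with the new carbon-oxygen bond clearly formed but long. The forecaster expected O8-H8 to be stretched beyond its normal length. The forecaster reasoned that charge should stay paired and that no large separation would be penalised.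

How far apart are the reacting atoms in each picture? The calculation gives C5-N2 at 1.46 Å at the reactant end and O8-H8 measuring 1.02 Å at the path's start. The optimised saddle point has 1.97 Å for O8-C5 and 1.07 Å for H8-O4 and 1.52 Å for C5-N2 and 1.40 Å for O8-H8. The product side carries O8-C5 measuring 1.37 Å in the path's last minimum and H8-O4 measuring 0.98 Å at the product end of the path.

On O8-C5, the blind forecast of 1.75 Å for O8-C5 in the transition structure was 0.22 Å too short. The guess of 1.18 Å for O8-H8 came out 0.22 Å too short.

Next, the bonding at the saddle point. The bond orders are of Wiberg's kind, by GFN2-xTB. For the forming bonds, the computed structure has O8-C5 with a bond order of 0.35 at the transition state and H8-O4 with a bond order of 0.62. For the breaking bonds, it has C5-N2 with a bond order of 0.82 and O8-H8 with a bond order of 0.21. On the carboxylate, the same structure shows C7-O4 with a bond order of 1.26.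

Now the energy. The origin of structures and energies is OrbMol v2, a neural network potential. The potential approximates ωB97M-V/def2-TZVPD. A small network trained on related steps at the potential's target DFT level corrected the electronic energies. The zero is the minimum at the start of the path, with gas-phase electronic energy; in that minimum the molecules form a single complex.

How high is the step? The calculation puts it at a 9.1 kcal/mol barrier. The blind forecast of 12.0 kcal/mol for the barrier proved 2.9 kcal/mol too high. The start is one located arrangement of the partners, in one conformer, which need not be the lowest.

And where does the step finish? The energy balance is a -13.4 kcal/mol reaction energy, between the path's two minima, with the products together as one complex. Electronic energies contain no zero-point energy, and a hydrogen moves in this step. At the end of this path the imidazole has left the carbon; a shallow tetrahedral adduct on the way is not ruled out at the reference level.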